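A vinyl group sits on the reacting carbon of one molecule, and a trifluoromethyl group sits on the reacting nitrogen of the other, with a phenyl ring on the carbon next to that nitrogen: `C=C[C:8]#[N+:6][O-:1].FC(F)(F)/[N:4]=[CH:2]/c1ccccc1>>C=C[C:8]1=[N:6][O:1][C@H:2](c2ccccc2)[N:4]1C(F)(F)F`. The step drawn here, read from left to right, is a 1,3-dipolar cycloaddition of a nitrile oxide to an imine.

The nitrile oxide has a three-atom unit, C8, N6 and O1, with a triple bond between C8 and N6 and a single bond from N6 to O1. As drawn, N6 carries a formal positive charge and O1 a formal negative charge. Beyond N6, C8 bears the vinyl group alone, and the carbon-carbon double bond of that group is drawn the same on both sides of the arrow. The imine has a double bond between N4 and C2. N4 bears the trifluoromethyl group, and C2 bears the phenyl ring and one hydrogen.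

The ends of the three-atom unit pair with the ends of the imine double bond: C8 with N4, and O1 with C2. Two bonds form, C8-N4 and O1-C2. N4-C2 drops to a single bond. C8-N6, drawn triple in the nitrile oxide, is drawn double in the product, and N6-O1 is drawn single on both sides. What is new in the product is a ring of five atoms, free of formal charges. C2 is now a stereocentre bearing oxygen, nitrogen, phenyl and hydrogen, and N4 bears C2, C8 and the trifluoromethyl group.

Both barriers are electronic energies in the gas phase, counted from the separated molecules, on geometries from B3LYP-D3(BJ)/def2-SVP. The barrier of this step: 7.2 kcal/mol at B3LYP-D3(BJ)/def2-SVP; 11.1 kcal/mol at ωB97M-V/def2-TZVP; the move, +3.9 kcal/mol. For that change the class's median is +4.3 kcal/mol over 50 steps computed alike; eight of ten lie between +3.3 kcal/mol and +5.4 kcal/mol; this step lies inside that span. In eight of ten or more of these steps the class's median, added to the barrier at B3LYP-D3(BJ)/def2-SVP, gave the barrier at ωB97M-V/def2-TZVP to within 1.1 kcal/mol: on a next step of the class computed alike allow for that much. This step's own sum, 11.5 kcal/mol, misses its barrier at ωB97M-V/def2-TZVP by 0.4 kcal/mol: within the allowance; with nothing added the two barriers lie 3.9 kcal/mol apart; this step is itself among the 50 steps counted.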